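`O[CH2:3][NH:6][CH:4]=[O:1]`

Both molecules carry a formyl group and a hydroxymethyl group on the same nitrogen, N6: `[O:1]=[CH:4][NH:6][CH2:3]O` and `C[N:6]([CH:4]=[O:1])[CH2:3]O`. C3 is the hydroxymethyl carbon, C4 the formyl carbon and O1 the formyl oxygen. The third position on N6 holds hydrogen in one molecule and methyl in the other, and that is the one change. The changed group sits on an atom that loses a bond.

What happens in the step? C3 moves from N6 to O1. C3-O1 forms and C3-N6 breaks, while C4-N6 rises to a double bond and C4-O1 drops to a single bond. The reacting atoms C3, N6, C4 and O1 form a ring of four atoms at the transition state.

What should the methyl group do to this step? From the structures one would expect it to act on the bond that must break. The forecaster reasoned that two carbon groups on N6 would press on the formyl group and make C3-N6 easier to stretch. Losing that bond should then bring relief in the transition state. For the hydrogen member it expected no such relief. The methyl group should also push electron density through N6 onto O1, and O1 should then attack C3 as a better nucleophile. The forecaster concluded that the methyl member would have the lower barrier by a gap of a stated size.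

Now the barriers. Barriers are counted from the minimum at the reactant end of the path; unless something else is named they are given in electronic energy, in the gas phase, at ωB97M-V/def2-TZVP//B3LYP-D3(BJ)/def2-SVP. The blind forecast that the methyl member would have the lower barrier does not hold: the barrier in electronic energy above the minimum at the reactant end of the path at ωB97M-V/def2-TZVP//B3LYP-D3(BJ)/def2-SVP in the gas phase for the methyl member, 65.9 kcal/mol, is higher than that for the hydrogen member, 64.2 kcal/mol. The size of the gap: the blind forecast of 2.0 kcal/mol for the gap by which the methyl member would lie below the other, both barriers taken in electronic energy above the minimum at the reactant end of the path at ωB97M-V/def2-TZVP//B3LYP-D3(BJ)/def2-SVP in the gas phase, came out 3.7 kcal/mol too large. Going from the hydrogen member to the methyl member, the barrier in electronic energy above the minimum at the reactant end of the path at ωB97M-V/def2-TZVP//B3LYP-D3(BJ)/def2-SVP in the gas phase of the methyl member lies 1.7 kcal/mol above that of the hydrogen member.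

What do the two transition states look like? The methyl group stands on N6. The next bond to ask about is C3-N6, then C3-O1, each in both members. The bond orders are of Wiberg's kind, in the IAO basis, at B3LYP-D3(BJ)/def2-SVP. C3-N6 is further along than C3-O1 at the transition state of the hydrogen member. At the transition state of the methyl member, C3-O1 is less advanced than C3-N6. Set side by side, the two members are about the same in the mean share of their change in bond order that the two forming and breaking bonds have made, the share of its change in bond order that C3-O1 has made, the share of its change in bond order that C3-N6 has made and the synchronicity, all at the transition state. The transition state is central in both members.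

Where does the step end? The hydrogen member gives `[H]/[N:6]=[CH:4]/[O:1][CH2:3]O` and the methyl member gives `C/[N:6]=[CH:4]/[O:1][CH2:3]O`, each with C3 now bonded to O1. For the energy of these end points, the reaction energy in electronic energy between the minima at the two ends of the path at ωB97M-V/def2-TZVP//B3LYP-D3(BJ)/def2-SVP in the gas phase for the hydrogen member, 17.4 kcal/mol, and that for the methyl member, 18.0 kcal/mol, are about the same.

One last question is what the method behind the optimised structures gives for the barriers. The hydrogen member shows a 62.2 kcal/mol barrier in electronic energy above the minimum at the reactant end of the path at B3LYP-D3(BJ)/def2-SVP in the gas phase for the hydrogen member. The methyl member shows a 62.7 kcal/mol barrier in electronic energy above the minimum at the reactant end of the path at B3LYP-D3(BJ)/def2-SVP in the gas phase for the methyl member.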